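Given `C/[N:3]=[NH+:7]/[C-:9](C)N.N[C:5]#[CH:4]>>C[N:3]1[CH:4]=[C:5](N)[C:9](C)(N)[NH:7]1`, the forecaster thought of a cycloaddition. The drawn product holds a five-membered ring. Two bonds form, C9-C5 and N3-C4. Partner A is `C/[N:3]=[NH+:7]/[C-:9](C)N`, which bears N3, N7 and C9, and partner B is `[CH:4]#[C:5]N`, which bears C4 and C5.

Which ends should pull hardest on each other? The forecaster reasoned that the amino group on C5 would push electron density onto C4. C5 should then be the end that accepts electrons. The forecaster mistook the carbanion carbon C9 for the nucleophilic end of the other molecule, and N3 for the weaker nucleophile, but in an azomethine imine such as this the nucleophilic end is the terminal nitrogen, N3. The forecaster concluded that C9-C5 should be appreciably shorter than N3-C4 at the transition state.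

What about the height of the pass? The forecaster judged the dipole to be a high-energy one with a small orbital gap to its partner. It reasoned that a mismatch in polarity would cost energy, but that relief of the charge separation on ring closure would offset it. The forecaster also reasoned that a large release of energy and partly formed bonds would place the transition state in the central region.

What has to be known to test all this? Two lengths, a height, and the place of the saddle point on the path.

Begin with the carbon-carbon contact. The optimised structure has C9-C5 measuring 2.50 Å at the transition state, with C9-C5 measuring 1.53 Å at the product end of the path. The blind forecast of 2.15 Å for C9-C5 at the transition state is 0.35 Å shorter than the calculated value.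

Now the carbon-nitrogen contact. Here the same structure has N3-C4 measuring 2.15 Å, with N3-C4 measuring 1.43 Å at the product end of the path. The blind forecast of 2.55 Å for N3-C4 at the transition state is 0.40 Å longer than the calculated value. The guess that C9-C5 would be shorter than N3-C4 does not hold.

How high is the climb from the separated molecules, and what does each molecule pay for it? What follows is electronic energy at ωB97M-V/def2-TZVP on geometries from B3LYP-D3(BJ)/def2-SVP in the gas phase wherever nothing else is named, with each barrier counted from the separated molecules. Partner A carries an electronic distortion energy of partner A of 9.0 kcal/mol at B3LYP-D3(BJ)/def2-SVP in the gas phase. Partner B carries an electronic distortion energy of partner B of 10.1 kcal/mol at B3LYP-D3(BJ)/def2-SVP in the gas phase. Against that cost stands an electronic interaction energy of -12.3 kcal/mol between the two distorted partners at the transition state at B3LYP-D3(BJ)/def2-SVP in the gas phase.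

Those terms belong to the geometry level, and the barrier there comes out as a 6.7 kcal/mol barrier in electronic energy above the separated molecules at B3LYP-D3(BJ)/def2-SVP in the gas phase. The calculation then arrives at an 11.2 kcal/mol barrier in electronic energy above the separated molecules at ωB97M-V/def2-TZVP//B3LYP-D3(BJ)/def2-SVP in the gas phase. The blind forecast of 12.0 kcal/mol for the barrier in electronic energy above the separated molecules at ωB97M-V/def2-TZVP//B3LYP-D3(BJ)/def2-SVP in the gas phase lies 0.8 kcal/mol over the calculated value and counts as a hit.

One question remains: where on the path does the saddle point stand? Two kinds of evidence can speak to it, charge and bond order. The charges are IAO charges and the bond orders are of Wiberg's kind, in the IAO basis, at B3LYP-D3(BJ)/def2-SVP.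

Has charge moved between the molecules by this point? Across the gap, partner A has given up 0.18 e of charge at the transition state, and partner B has taken up 0.18 e of charge at the transition state. On one reacting terminus the path runs from N3 with a charge of -0.47 e at the reactant end of the path to N3 with a charge of -0.32 e at the transition state.

And the bonds themselves? The saddle structure has a C9-C5 bond order of 0.18 and an N3-C4 bond order of 0.32. Within the old framework it has a C9-N7 bond order of 1.31 and a C5-C4 bond order of 2.41.

What do those orders amount to on the scale from start to finish? C9-C5 stands at 19% of its change in bond order, and N3-C4 stands at 29% of its change in bond order. The two forming bonds have made 24% of their change in bond order on average. The same structure has a synchronicity of 0.79 at the transition state. The blind forecast that the transition state would be central does not hold: the saddle point is early.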